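In `FC(F)(F)[C:4]1=[N:2][C@H:7](F)[CH2:1]1>>FC(F)(F)[C:4](=[CH2:1])/[N:2]=[CH:7]\F`, the ring carbon C4 carries a trifluoromethyl group, C7 carries one fluorine and one hydrogen, and C1 is a methylene carbon. The reactant is a four-membered ring of three carbons and one nitrogen, with one double bond in the ring. That double bond is C4-N2; N2 has a single bond to C7, and C1 stands between C4 and C7, bonded to each. C7 is a stereocentre as drawn. In the reaction, C1-C7 breaks and the ring opens to a chain. C1-C4 rises to a double bond, leaving C1 a terminal methylene end. N2-C7 rises to a double bond, drawn in the (Z) form, with C7 now bearing its fluorine on a doubly bonded carbon. C4-N2 drops to a single bond, the one link between the two new double bonds.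

We have computed 40 reactions of this reaction's class ourselves and counted them into a card (a summary in numbers, counted over reactions of one class); as drawn, each of them is a four-electron ring opening of a 1-azetine; they all start from a 1-azetine with a trifluoromethyl group at position 2 and a group at position 4; where a reaction has more than one path, the card counts the one that forms the new carbon-nitrogen double bond in the (Z) form. At ωB97M-V/def2-TZVP//B3LYP-D3(BJ)/def2-SVP in the gas phase, all energies are electronic; a barrier counts from the minimum at the reactant end of the path. Half of the card's barriers lie under 39.2 kcal/mol, half over it; the middle eight tenths reach from 36.0 kcal/mol to 41.2 kcal/mol. As an estimate for a member left out, the median of the others has a mean absolute error of 1.6 kcal/mol; for 72% of the members it lies within two kcal/mol. Left out in its turn, this reaction is given 39.2 kcal/mol. Calculated, this reaction's barrier is 44.6 kcal/mol. Among the card's barriers this one lies over the upper end of the span that holds eight of ten. The estimate missed by 5.4 kcal/mol, too low; that is larger than the card's mean error of 1.6 kcal/mol. At the saddle point, C1-C7 measures 2.13 Å to 2.16 Å in eight of ten of the card's reactions, 2.15 Å by the card's estimate and 2.12 Å in the calculation.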